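Let me look at what is drawn. The dipole is `O=C1CC[N+:8](=[CH2:4])[N-:7]1`, a ring with N7 and N8 side by side. N8 carries the formal plus charge and holds the methylene carbon C4 by a double bond. N7 carries the formal minus charge and sits next to the ring carbonyl. One partner is `CN(C)C(=O)[CH:6]=[CH2:5]`, with the dimethylcarbamoyl group on C6. The other is `CC(C)O[CH:6]=[CH2:5]`, with the isopropoxy group on C6. C5 is a bare methylene end in both. That is the one change, and it sits directly on a reacting atom. The reaction as drawn is `O=C1CC[N+:8](=[CH2:4])[N-:7]1.CN(C)C(=O)[CH:6]=[CH2:5]>>CN(C)C(=O)[C@@H:6]1[CH2:4][N:8]2CCC(=O)[N:7]2[CH2:5]1`. The isopropoxy member is drawn the same way, with its own group on C6. Two bonds form: C4-C6 and N7-C5.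

I pause here and take up what a forecaster made of these structures. The forecaster reasoned that N7 would be the nucleophilic end of the dipole and C4 the electrophilic end. The forecaster expected the dimethylcarbamoyl group to withdraw electrons and leave C5 as the electrophilic site. The forecaster judged that pairing of N7 with C5 to be matched. The forecaster expected the isopropoxy group to enrich the alkene and make C5 the nucleophilic site. The forecaster judged that same pairing to be mismatched there. The forecaster concluded that the dimethylcarbamoyl member should have the lower barrier. A size for the gap was guessed as well.

What follows is electronic energy at ωB97M-V/def2-TZVP on geometries from B3LYP-D3(BJ)/def2-SVP in the gas phase, with each barrier counted from the separated molecules, wherever nothing else is named. The blind forecast that the dimethylcarbamoyl member would have the lower barrier holds: the barrier in electronic energy above the separated molecules at ωB97M-V/def2-TZVP//B3LYP-D3(BJ)/def2-SVP in the gas phase for the dimethylcarbamoyl member, 2.8 kcal/mol, is lower than that for the isopropoxy member, 14.1 kcal/mol. As to the size of the gap, the blind forecast of 3.0 kcal/mol for the gap by which the dimethylcarbamoyl member would lie below the other, both barriers taken in electronic energy above the separated molecules at ωB97M-V/def2-TZVP//B3LYP-D3(BJ)/def2-SVP in the gas phase, came out 8.3 kcal/mol too small. Two members, one changed group on C6, and the barrier in electronic energy above the separated molecules at ωB97M-V/def2-TZVP//B3LYP-D3(BJ)/def2-SVP in the gas phase of the isopropoxy member lies 11.3 kcal/mol above that of the dimethylcarbamoyl member.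

Now the transition states, one bond at a time. I start with the bond that ends on C6, the carbon bearing the group. C4-C6 at the transition state of the dimethylcarbamoyl member, 2.25 Å, is longer than that bond at the transition state of the isopropoxy member, 2.11 Å. Then I turn to the bond that ends on the bare methylene carbon. N7-C5 at the transition state of the isopropoxy member, 2.24 Å, is longer than that bond at the transition state of the dimethylcarbamoyl member, 2.03 Å.

Next I ask about progress along the path. By bond order is meant the Wiberg bond order in the IAO basis, at B3LYP-D3(BJ)/def2-SVP. The transition state is early in both members. The two members are about the same in the mean share of their change in bond order that the two forming bonds have made and the synchronicity, all at the transition state.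

Where does each step end? The products are `CN(C)C(=O)[C@@H:6]1[CH2:4][N:8]2CCC(=O)[N:7]2[CH2:5]1` and `CC(C)O[C@@H:6]1[CH2:4][N:8]2CCC(=O)[N:7]2[CH2:5]1`, each with its group still on C6. The reaction energy in electronic energy between the separate, relaxed molecules of the two sides at ωB97M-V/def2-TZVP//B3LYP-D3(BJ)/def2-SVP in the gas phase for the isopropoxy member, -41.7 kcal/mol, is higher than that for the dimethylcarbamoyl member, -45.1 kcal/mol. A second pair of barriers comes from the geometry calculation: the barrier in electronic energy above the separated molecules at B3LYP-D3(BJ)/def2-SVP in the gas phase for the dimethylcarbamoyl member, -2.1 kcal/mol, is lower than that for the isopropoxy member, 9.5 kcal/mol.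

Which bond length at the transition state goes with the barrier here?

In this pair the lower barrier in electronic energy above the separated molecules at ωB97M-V/def2-TZVP//B3LYP-D3(BJ)/def2-SVP in the gas phase goes with the shorter N7-C5 distance at the transition state.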